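The forecaster had the structures, the bonds that change, the level and the medium in front of it, and it had no number of the calculation. The step it saw is `C/[CH:8]=[CH:7]/[CH2:9][O:6]/[CH:4]=[CH:3]/c1cccc(C(F)(F)F)c1>>C[C@@H:8]([CH:7]=[CH2:9])[C@H:3](c1cccc(C(F)(F)F)c1)[CH:4]=[O:6]`. The step drawn here, read from left to right, is a Claisen-type [3,3]-sigmatropic rearrangement of an allyl vinyl or allyl aryl ether, sulfide or amine.

What can be read off the drawing? O6 links C4 to C9, and C9 is a methylene group between O6 and C7. C3 and C4 share a double bond, and C3 carries the aryl ring with its trifluoromethyl group. C7 and C8 share the other double bond, and C8 carries a methyl group. Across the arrow, C3-C8 forms and O6-C9 breaks. C4-O6 rises to a double bond, and so does C9-C7. C3-C4 drops to a single bond, and so does C7-C8. The product has an aldehyde at C4 and a terminal vinyl group on C7 and C9. The drawing marks C3 and C8 as stereocentres in the product. The aryl ring and the methyl group stand outside the bonds that change.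

Where on the path should the saddle point lie? The forecaster reasoned that the step would release much energy because a carbon-oxygen double bond would replace a weaker carbon-oxygen single bond. The forecaster concluded that the transition state should be central. The forming bond was expected to stay long at that point. The breaking bond should be stretched only moderately.

How high should the barrier be? The forecaster reasoned that conjugation of the aryl group on C3 with radical-like character would lower the barrier somewhat. The methyl group on C8 should help weakly in the same way. The forecaster argued that a boat would lie above the alternative chair because the two fragments would eclipse.

Now the lengths, beginning with the new bond. The product carries a C3-C8 distance of 1.56 Å at the product end of the path. The ring of six reacting atoms, a boat in shape, holds a C3-C8 distance of 2.52 Å at the transition state. The forecast of 2.30 Å for C3-C8 was 0.22 Å too short.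

The bond that breaks comes next. It starts from an O6-C9 distance of 1.43 Å at the reactant end of the path. The calculation then has an O6-C9 distance of 2.09 Å at the transition state, and the forecast of 1.95 Å for O6-C9 was 0.14 Å too short, which counts as a hit.

What do the electrons do meanwhile? The bond orders are of Wiberg's kind, in the IAO basis and the charges are IAO charges, at B3LYP-D3(BJ)/def2-SVP. Take the two atoms of the breaking bond. O6 carries a charge of -0.31 e on O6 at the reactant end of the path and then a charge of -0.43 e on O6 at the transition state. C9 carries a charge of -0.04 e on C9 at the reactant end of the path and then a charge of -0.14 e on C9 at the transition state.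

How far has each bond come? The two bonds drawn as forming and breaking stand at a C3-C8 bond order of 0.24 and an O6-C9 bond order of 0.30. The ring bonds at C4 come with a C4-O6 bond order of 1.50 and a C3-C4 bond order of 1.40. Those at C7 come with a C9-C7 bond order of 1.47 and a C7-C8 bond order of 1.48. C3-C8 has made 25% of its change in bond order, and O6-C9 has made 68% of its change in bond order. At the transition state, O6-C9 is further along than C3-C8. The pair shows a synchronicity of 0.53 at the transition state. The two forming and breaking bonds have made 46% of their change in bond order on average at the transition state. The blind forecast that the transition state would be central holds: this is a central transition state.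

How high is the climb? Barriers are counted from the minimum at the reactant end of the path; unless something else is named they are given in electronic energy, in the gas phase, at ωB97M-V/def2-TZVP//B3LYP-D3(BJ)/def2-SVP. The step as a whole comes to a -13.4 kcal/mol reaction energy in electronic energy between the minima at the two ends of the path at ωB97M-V/def2-TZVP//B3LYP-D3(BJ)/def2-SVP in the gas phase. The barrier in electronic energy above the minimum at the reactant end of the path in the gas phase, always with the saddle point and the minima on both sides as optimised at B3LYP-D3(BJ)/def2-SVP, comes to 27.1 kcal/mol at B3LYP-D3(BJ)/def2-SVP, 26.1 kcal/mol at B3LYP-D3(BJ)/6-31G(d), 31.0 kcal/mol at PBE0-D3(BJ)/def2-SVP, 29.7 kcal/mol at PBE0-D3(BJ)/def2-TZVP and 34.1 kcal/mol at ωB97M-V/def2-TZVP. The blind forecast of 31.0 kcal/mol for the barrier in electronic energy above the minimum at the reactant end of the path at ωB97M-V/def2-TZVP//B3LYP-D3(BJ)/def2-SVP in the gas phase was 3.1 kcal/mol too low.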